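Start with what the drawing shows. In `C/[C:1](=[N:9]/[CH:3]=[CH:2]/O)[C:4](N)=O` the atom C1 bears a methyl group, a double bond to N9 and the amide carbon C4, which itself carries an amino group and a carbonyl oxygen. N9 is joined to C3, C3 is doubly bonded to C2, and C2 carries a hydroxyl group. In the product `C[C-:1]=[N+:9]=[CH:3][CH:2](O)[C:4](N)=O` the amide carbon sits on C2, next to the hydroxyl group, and C1 is drawn with a negative formal charge beside a positive one on N9.

What has to change to get from one to the other? C4-C1 breaks and C4-C2 forms, so the whole amide group moves from one end of the chain to the other. C2-C3 drops to a single bond, and C3-N9 rises to a double bond. At the saddle point the reacting atoms C1, N9, C3, C2 and C4 form a ring of five atoms.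

How high is the climb for such a shift, and how much does the answer depend on the level that is asked? Before any energy can be read, its convention has to be fixed: unless something else is named, an energy here is an electronic energy at B3LYP-D3(BJ)/def2-SVP in the gas phase, and a barrier is counted from the minimum at the reactant end of the path. The geometries of the saddle point and of the minima on both sides come from that level; every other level is a single point on them.

What does the geometry's own level say about the two ends of the path? The calculation gives a reaction energy in electronic energy between the minima at the two ends of the path at B3LYP-D3(BJ)/def2-SVP in the gas phase that comes to 24.7 kcal/mol.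

And the barrier itself, level by level? According to the calculation, keeping the structures of the saddle point and of the minima on both sides as B3LYP-D3(BJ)/def2-SVP gave them, the barrier in electronic energy above the minimum at the reactant end of the path in the gas phase is 55.7 kcal/mol at B3LYP-D3(BJ)/def2-SVP, 56.3 kcal/mol at B3LYP/def2-SVP and 58.4 kcal/mol at M06-2X/def2-TZVP.

What happens when the dispersion term alone is left off? The calculation finds that, set against B3LYP-D3(BJ)/def2-SVP, B3LYP/def2-SVP//B3LYP-D3(BJ)/def2-SVP moves the barrier, counted from the minimum at the reactant end of the path, by 0.6 kcal/mol, which counts as about the same, both in electronic energy in the gas phase. For the ends of the path, this level gives a reaction energy in electronic energy between the minima at the two ends of the path at B3LYP/def2-SVP//B3LYP-D3(BJ)/def2-SVP in the gas phase that comes to 23.8 kcal/mol.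

Then comes the third level, which has another name in both of its parts. For the ends of the path the calculation gives a reaction energy in electronic energy between the minima at the two ends of the path at M06-2X/def2-TZVP//B3LYP-D3(BJ)/def2-SVP in the gas phase that comes to 26.3 kcal/mol. As for the barrier, the calculation finds that, set against B3LYP-D3(BJ)/def2-SVP, M06-2X/def2-TZVP//B3LYP-D3(BJ)/def2-SVP raises the barrier, counted from the minimum at the reactant end of the path, by 2.7 kcal/mol, both in electronic energy in the gas phase.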